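`C/[N:2]=[N+:6](\C)[N-:5]c1ccccc1.Cl[C:8]#[CH:9]>>C[N:2]1[N:6](C)[N:5](c2ccccc2)[CH:9]=[C:8]1Cl`

`CCC[N-:5]/[N+:6](C)=[N:2]/C.Cl[C:8]#[CH:9]>>CCC[N:5]1[N:6](C)[N:2](C)[C:8](Cl)=[CH:9]1`

Taken from left to right as drawn, the one reaction is a 1,3-dipolar cycloaddition of an azimine to an alkyne and so is the other.

One group separates the two structures: the group on N5 is phenyl in the phenyl member and propyl in the propyl member. The left-hand side of each reaction holds two molecules. One is the azimine, a chain of three nitrogens, N2, N6 and N5, with a double bond N2-N6, a positive formal charge on N6 and a negative one on N5. The other is the alkyne, whose triple bond C8-C9 carries chlorine on C8 and hydrogen on C9. The right-hand side of each reaction holds one molecule, a five-membered ring running N2, N6, N5, C9, C8 and back to N2. That ring has two bonds absent from the left-hand side, N2-C8 and N5-C9. N2-N6 drops to a single bond, C8-C9 drops to a double bond, and both formal charges are gone. The changed group sits on N5 itself on each side: on the left-hand side on the charged end of the chain, on the right-hand side on a ring nitrogen, one end of the new bond N5-C9.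

What is compared throughout is the electronic reaction energy in the gas phase; reaction energies are ranked with their signs, the more negative being the lower, and not ranked at 1.0 kcal/mol or less apart; reactants and products keep the structures optimised at B3LYP-D3(BJ)/def2-SVP, at whichever level their energy is computed; one definition serves both members: right-hand side less left-hand side, taken between the separate, relaxed molecules of the two sides.

The reaction energies at M06-2X/def2-TZVP are -59.5 kcal/mol (the phenyl member) and -55.9 kcal/mol (the propyl member); the phenyl member's reaction energy is the lower of the two, by 3.6 kcal/mol.

Taken at ωB97M-V/def2-TZVP, the reaction energy is -63.2 kcal/mol in the phenyl member's case and -58.7 kcal/mol in the propyl member's: the phenyl member is lower in reaction energy by 4.5 kcal/mol.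

On paper, the propyl member's reaction forwards and the phenyl member's backwards add up to an exchange, whose energy is the propyl member's reaction energy less the phenyl member's.

On going from M06-2X/def2-TZVP to ωB97M-V/def2-TZVP the reaction energy of the phenyl member shifts by -3.7 kcal/mol, the one of the propyl member by -2.8 kcal/mol: the difference goes from +3.6 kcal/mol to +4.5 kcal/mol, a change of 0.9 kcal/mol.

In this class, where 570 pairs of 377 reactions are counted, a reaction energy shifts by 2.8 kcal/mol in the median, a difference by 0.3 kcal/mol (sizes only); eight in ten differences change by 0.7 kcal/mol at most; ranking is possible at M06-2X/def2-TZVP for 473 pairs: at ωB97M-V/def2-TZVP the ranking comes out the same in 444, opposite in none, too close to call in 29; this pair was itself counted.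

For one more pair from the class, no correction is applied: the difference at M06-2X/def2-TZVP is taken over at ωB97M-V/def2-TZVP, and eight times out of ten that misses by 0.7 kcal/mol or less; the ranking is kept in 444 of 473 ranked pairs; one reaction energy alone shifts by 2.8 kcal/mol in the median, at least double the 0.3 kcal/mol of a difference; what is measured is the change of level, not the error of either level.

In this pair the difference changes by 0.9 kcal/mol, outside the rule's 0.7 kcal/mol; and the phenyl member keeps the lower reaction energy from M06-2X/def2-TZVP to ωB97M-V/def2-TZVP.

How often such an estimate holds was counted on some computed cases of the class; for further cases it may hold less often.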